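The question is which way round the diazo compound `CC(C)=[N+]=[N-]` adds across the alkyne `C#CCc1ccc(F)cc1`, and how the two orientations compare at their transition states.

The answer starts from the drawn structures. In `C[C:8](C)=[N+:2]=[N-:7]` the carbon end, C8, carries two methyl groups and a double bond to N2. N2 bears the positive formal charge, and the chain ends at N7, which bears the negative one and has no substituent. In `Fc1ccc(C[C:3]#[CH:9])cc1` the triple bond joins C3 to C9. C3 carries a methylene group, and that methylene links it to a phenyl ring with fluorine in the para position. C9 carries a hydrogen.

C8 and N7 must each bond to an alkyne carbon, and they can pair with C3 and C9 in two ways. On the path named substituted carbon at carbon, `C[C:8](C)=[N+:2]=[N-:7].Fc1ccc(C[C:3]#[CH:9])cc1>>C[C:8]1(C)[N:2]=[N:7][CH:9]=[C:3]1Cc1ccc(F)cc1`, the new bonds are C8-C3 and N7-C9. Here C8 ends up beside the ring carbon that holds the benzyl-type substituent. On the path named substituted carbon at nitrogen, `C[C:8](C)=[N+:2]=[N-:7].Fc1ccc(C[C:3]#[CH:9])cc1>>C[C:8]1(C)[N:2]=[N:7][C:3](Cc2ccc(F)cc2)=[CH:9]1`, the new bonds are C8-C9 and N7-C3. Here C8 ends up beside the ring carbon that holds the hydrogen, and the substituted carbon is bonded to N7. Two bonds form on each path, a ring of five atoms closes in each product, and C8-N2 drops to a single bond and C3-C9 to a double bond on each path.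

The forecaster reasoned that C8 was the nucleophilic end of the dipole with the larger frontier coefficient. It reasoned that C9 would carry the larger coefficient in the accepting orbital and would be the more exposed alkyne carbon. The forecaster judged that C8 should pair with C9 and N7 with C3. The forecaster thought that the two methyl groups on C8 would sit badly beside the substituted C3. The forecaster expected that the substituted carbon at nitrogen path would have the lower barrier.

Unless the sentence names something else, read every energy as electronic energy at ωB97M-V/def2-TZVP on geometries from B3LYP-D3(BJ)/def2-SVP in the gas phase and every barrier as measured from the separated molecules. Concerning the two barriers, the blind forecast that the substituted carbon at nitrogen path would have the lower barrier does not hold: the barrier in electronic energy above the separated molecules at ωB97M-V/def2-TZVP//B3LYP-D3(BJ)/def2-SVP in the gas phase on the substituted carbon at nitrogen path, 12.0 kcal/mol, and that on the substituted carbon at carbon path, 12.9 kcal/mol, are about the same.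

Now the two saddle points, each of which contains a ring of five reacting atoms. By bond order is meant the Wiberg bond order in the IAO basis, at B3LYP-D3(BJ)/def2-SVP. The calculation finds that C8-C3 stands at 28% of its change in bond order at the transition state of the substituted carbon at carbon path, and N7-C9 stands at 24% of its change in bond order. Turning to the other orientation, C8-C9 stands at 28% of its change in bond order at the transition state of the substituted carbon at nitrogen path, and N7-C3 stands at 21% of its change in bond order.

Back to the two barriers: in the calculation, the barrier in electronic energy above the separated molecules at ωB97M-V/def2-TZVP//B3LYP-D3(BJ)/def2-SVP in the gas phase of the substituted carbon at carbon path and that of the substituted carbon at nitrogen path lie 0.9 kcal/mol apart, which counts as about the same. On the choice between the orientations, the substituted carbon at nitrogen path and the substituted carbon at carbon path lie too close to name a winner.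

What can still be compared is the character of the two saddle points. Set side by side, the mean share of their change in bond order that the two forming bonds have made at the transition state of the substituted carbon at nitrogen path, 24%, and that at the transition state of the substituted carbon at carbon path, 26%, are about the same. As for the place of each saddle point along its path, the transition state is early in both paths. The balance between the two new bonds is a separate question, and here the synchronicity at the transition state of the substituted carbon at carbon path, 0.94, is larger than that at the transition state of the substituted carbon at nitrogen path, 0.84.

The two products are isomers. For the overall change, the reaction energy in electronic energy between the separate, relaxed molecules of the two sides at ωB97M-V/def2-TZVP//B3LYP-D3(BJ)/def2-SVP in the gas phase on the substituted carbon at nitrogen path, -61.0 kcal/mol, and that on the substituted carbon at carbon path, -60.8 kcal/mol, are about the same. Finally, the barrier in electronic energy above the separated molecules at B3LYP-D3(BJ)/def2-SVP in the gas phase on the substituted carbon at nitrogen path, 9.0 kcal/mol, and that on the substituted carbon at carbon path, 9.6 kcal/mol, are about the same.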